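Student: How far does the barrier of this step differ from one level of theory to another?

Tutor: Let us begin with the structures and leave the energies aside for a moment. The reaction as drawn is `C[Se@:3](=[O:8])[C:6](C)(CC(F)(F)F)[CH3:5]>>C[Se:3][OH:8].C[C:6](CC(F)(F)F)=[CH2:5]`. On the left, Se3 carries a methyl group, a double bond to O8 and a single bond to C6. C6 bears C5, a further methyl group, and a methylene that leads on to a trifluoromethyl group. C5 is a methyl carbon, and H5 is one of its hydrogens. As drawn, from left to right, this step is a selenoxide syn elimination.

Now compare the two sides. H5-O8 forms, H5-C5 breaks and C6-Se3 breaks. In the drawing, C5-C6 rises to a double bond and Se3-O8 drops to a single bond. The right side therefore holds two molecules: a selenium compound whose oxygen carries H5, and an alkene that keeps the trifluoromethyl group on its methylene. At the saddle point the reacting atoms form a ring of five atoms. That saddle point and the minima on both sides were optimised at B3LYP-D3(BJ)/def2-SVP, and every other level here is a single point on those geometries.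

One convention is needed before any energy. What follows is electronic energy at B3LYP-D3(BJ)/def2-SVP in the gas phase, with each barrier counted from the reactant at its lowest located minimum, wherever nothing else is named.

What does going to each other level do to the barrier? Two other levels start from the same functional name as the geometry's own level, and they come first. Set against B3LYP-D3(BJ)/def2-SVP, B3LYP/6-31G(d)//B3LYP-D3(BJ)/def2-SVP raises the barrier, counted from the reactant at its lowest located minimum, by 2.2 kcal/mol (this shift includes the effect of dropping the dispersion correction); both barriers are in electronic energy in the gas phase. For the second of them, set against B3LYP-D3(BJ)/def2-SVP, B3LYP-D3(BJ)/def2-TZVP//B3LYP-D3(BJ)/def2-SVP raises the barrier, counted from the reactant at its lowest located minimum, by 2.7 kcal/mol; both barriers are in electronic energy in the gas phase. With the basis set of the geometry's own level kept and another functional in its place, set against B3LYP-D3(BJ)/def2-SVP, PBE0-D3(BJ)/def2-SVP//B3LYP-D3(BJ)/def2-SVP raises the barrier, counted from the reactant at its lowest located minimum, by 1.8 kcal/mol; both barriers are in electronic energy in the gas phase. The last level pairs another functional with another basis set, and set against B3LYP-D3(BJ)/def2-SVP, ωB97X-D/def2-TZVP//B3LYP-D3(BJ)/def2-SVP raises the barrier, counted from the reactant at its lowest located minimum, by 8.6 kcal/mol; both barriers are in electronic energy in the gas phase.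

So how high is the barrier itself at each of these levels? On the geometries optimised at B3LYP-D3(BJ)/def2-SVP, the saddle point's and those of the minima on both sides, the barrier in electronic energy above the reactant at its lowest located minimum in the gas phase comes to 17.9 kcal/mol at B3LYP-D3(BJ)/def2-SVP, 20.1 kcal/mol at B3LYP/6-31G(d), 20.6 kcal/mol at B3LYP-D3(BJ)/def2-TZVP, 19.7 kcal/mol at PBE0-D3(BJ)/def2-SVP and 26.5 kcal/mol at ωB97X-D/def2-TZVP.

What remains open is how the two sides stand against each other, taken in the same order of levels. The geometry's own level comes with a 2.2 kcal/mol reaction energy at B3LYP-D3(BJ)/def2-SVP in the gas phase, in electronic energy, between the separate, relaxed molecules of the two sides. Next stands a -3.8 kcal/mol reaction energy at B3LYP/6-31G(d)//B3LYP-D3(BJ)/def2-SVP in the gas phase, in electronic energy, between the separate, relaxed molecules of the two sides. Then comes a 0.6 kcal/mol reaction energy at B3LYP-D3(BJ)/def2-TZVP//B3LYP-D3(BJ)/def2-SVP in the gas phase, in electronic energy, between the separate, relaxed molecules of the two sides. The calculation goes on with a 5.5 kcal/mol reaction energy at PBE0-D3(BJ)/def2-SVP//B3LYP-D3(BJ)/def2-SVP in the gas phase, in electronic energy, between the separate, relaxed molecules of the two sides. Closing the series is a 1.0 kcal/mol reaction energy at ωB97X-D/def2-TZVP//B3LYP-D3(BJ)/def2-SVP in the gas phase, in electronic energy, between the separate, relaxed molecules of the two sides.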